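`N#C[C:2]1=[N:3][C:9](=O)[NH:8]C1`

Student: A paper quotes one barrier for this ring contraction; how does that number stand at other levels of theory?

Tutor: Begin with the atoms among which the bonds change. They are C2, N3, C9 and N8, and at the saddle point these reacting atoms form a ring of four atoms. Now read the reactant, `N#C[C:2]1=[N:3][C:9](=O)[NH:8]C1`. It is a five-membered ring. C2 carries the cyano group and is drawn with a double bond to N3. N3 is joined to the carbonyl carbon C9, C9 to N8, and N8 bears a hydrogen and is linked through a methylene group to C2.

The product is `N#C[C:2]1([N:3]=[C:9]=O)C[NH:8]1`. Here N8 is bonded to C2, and with the methylene carbon the two make a three-membered ring. C9 is no longer attached to N8; it hangs on N3 as an isocyanate group. So N8-C2 forms and N8-C9 breaks. C2-N3 drops to a single bond, and C9-N3 rises to a double bond. In short, N8 changes its partner from C9 to C2 in the same step.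

The saddle point and the minima on both sides of it were optimised at B3LYP-D3(BJ)/def2-SVP. The two other levels are single points on those geometries. Two questions are open. What does going to each of these levels do to the barrier? And how high is the barrier at each level?

Before any energy, the convention: the level is B3LYP-D3(BJ)/def2-SVP in the gas phase and the energies are given in electronic energy, unless something else is named; a barrier is counted from the minimum at the reactant end of the path.

Take the shifts ahead of the barriers themselves, one level at a time. In the calculation, going from B3LYP-D3(BJ)/def2-SVP to M06-2X/def2-TZVP//B3LYP-D3(BJ)/def2-SVP, in electronic energy in the gas phase, moves the barrier, counted from the minimum at the reactant end of the path, by 0.8 kcal/mol, which counts as about the same. For the other single-point level, going from B3LYP-D3(BJ)/def2-SVP to ωB97M-V/def2-TZVP//B3LYP-D3(BJ)/def2-SVP, in electronic energy in the gas phase, lowers the barrier, counted from the minimum at the reactant end of the path, by 1.1 kcal/mol.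

Now the heights, in the same order of levels: the barrier in electronic energy above the minimum at the reactant end of the path in the gas phase, always with the saddle point and the minima on both sides as optimised at B3LYP-D3(BJ)/def2-SVP, comes to 71.9 kcal/mol at B3LYP-D3(BJ)/def2-SVP, 71.2 kcal/mol at M06-2X/def2-TZVP and 70.9 kcal/mol at ωB97M-V/def2-TZVP.

The reaction energies remain, from five-membered ring to three-membered ring with its isocyanate group. The geometry's own level yields a 29.2 kcal/mol reaction energy in electronic energy between the minima at the two ends of the path at B3LYP-D3(BJ)/def2-SVP in the gas phase. Next comes a 24.6 kcal/mol reaction energy in electronic energy between the minima at the two ends of the path at M06-2X/def2-TZVP//B3LYP-D3(BJ)/def2-SVP in the gas phase. The remaining value is a 27.8 kcal/mol reaction energy in electronic energy between the minima at the two ends of the path at ωB97M-V/def2-TZVP//B3LYP-D3(BJ)/def2-SVP in the gas phase.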